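My first thought, borrowed from the forecaster: the forecaster pictured a shift of the isopropenyl group across a three-carbon unit. I start from `C=[C:4](C)[C:2](=O)/[C:7](C)=[C:3](\C)N` and I want to reach `C=[C:4](C)[C:3](C)(N)[C:7](C)=[C:2]=O`. I read the bonds off the drawing. C4 sits on the carbonyl carbon C2. C3 carries the amino group and a methyl group. C7 lies between C2 and C3. C2-C4 breaks. C3-C4 forms. C2-C7 rises to a double bond. C7-C3 drops to a single bond. That leaves a ketene at one end and a carbon with four substituents at the other. The four reacting atoms C2, C7, C3 and C4 close a ring at the saddle point.

Now the reasoning from the structures alone. The forecaster reasoned that C4 must bridge two carbons that stand one atom apart. It reasoned that such a tight bridging arrangement should be costly. The forecaster thought that the amino group would push electron density through C7 toward C2 and thereby loosen the bond to C4. The forecaster argued that this help and the emerging ketene should keep the cost in check. The forecaster expected both changing bonds to be stretched at the saddle point, with the forming one expected to be the longer of the two. In the forecaster's view the geometry should look roughly symmetric, and a central saddle point was the guess.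

I go to the geometry. At the start I have C2-C4 measuring 1.52 Å at the reactant end of the path. I take the new bond next. The optimised saddle point has C3-C4 measuring 2.05 Å at the transition state. The forecast of 2.15 Å for C3-C4 was 0.10 Å too long, which counts as a hit. Then the old bond. In the same structure I find C2-C4 measuring 1.84 Å. On that length, the forecast of 2.05 Å for C2-C4 was 0.21 Å too long. At the far end stands C3-C4 measuring 1.54 Å at the product end of the path.

How far have the bonds come? A convention is needed here: the charges are IAO charges and the bond orders are of Wiberg's kind, in the IAO basis, at B3LYP-D3(BJ)/def2-SVP. I note C3-C4 with a bond order of 0.42 at the transition state and C2-C4 with a bond order of 0.53. The hinge bonds show C2-C7 with a bond order of 1.52 and C7-C3 with a bond order of 1.00. Counted as progress, on average the two forming and breaking bonds stand at 45% of their change in bond order. The calculation also yields a synchronicity of 0.98 at the transition state. As for the course, along the path the bonds change in one stage. Where does that place the saddle point? The blind forecast that the transition state would be central holds: the saddle point is central.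

Now the energies. I fix the terms: what follows is electronic energy at ωB97M-V/def2-TZVP on geometries from B3LYP-D3(BJ)/def2-SVP in the gas phase wherever nothing else is named, with each barrier counted from the minimum at the reactant end of the path. Between the two ends the calculation finds a reaction energy in electronic energy between the minima at the two ends of the path at ωB97M-V/def2-TZVP//B3LYP-D3(BJ)/def2-SVP in the gas phase that comes to 12.5 kcal/mol. How high is the climb? One functional returns a barrier in electronic energy above the minimum at the reactant end of the path at B3LYP-D3(BJ)/def2-SVP in the gas phase that comes to 60.4 kcal/mol. A second returns a barrier in electronic energy above the minimum at the reactant end of the path at M06-2X/def2-TZVP//B3LYP-D3(BJ)/def2-SVP in the gas phase that comes to 64.9 kcal/mol. The third, the one I keep, returns a barrier in electronic energy above the minimum at the reactant end of the path at ωB97M-V/def2-TZVP//B3LYP-D3(BJ)/def2-SVP in the gas phase that comes to 63.9 kcal/mol. The blind forecast of 42.0 kcal/mol for the barrier in electronic energy above the minimum at the reactant end of the path at ωB97M-V/def2-TZVP//B3LYP-D3(BJ)/def2-SVP in the gas phase was 21.9 kcal/mol too low.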